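Notes on `C[CH2:7]O[CH:1](C)[O:8]O>>C[CH:7]1O[CH:1]1C.O[OH:8]`, groups at the reacting atoms: C7 is the methylene carbon of an ethoxy group, and it bears a methyl group, the ether oxygen, H7 and one further hydrogen; C1 bears a methyl group, one hydrogen, the same ether oxygen and the peroxide oxygen O8. The steps of one class all share one pattern of changing bonds between the same elements; in this step a carbon-carbon bond forms, a hydrogen-oxygen bond forms, a carbon-hydrogen bond breaks and a carbon-oxygen bond breaks; the members are steps that start from one molecule, taken from two public data sets and computed anew. In the steps of one class the same bonds change and the same ones share an atom; the members have at most 10 non-hydrogen atoms.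

The reactant `C[CH2:7]O[CH:1](C)[O:8]O` is a hydroperoxide whose carbon C1 also carries an ethoxy group. C1 and C7 are the two carbons attached to the ether oxygen, and no bond joins them as drawn. O8 links C1 to the terminal hydroxy group of the peroxide. In this one step, C7-H7 breaks and C1-O8 breaks, while C1-C7 forms and O8-H7 forms. At the saddle point the reacting atoms C1, C7, H7 and O8 form a ring of four atoms. Two molecules come out. `C[CH:7]1O[CH:1]1C` is an oxirane: its new ring of three atoms consists of C1, C7 and the former ether oxygen, and each ring carbon now bears one methyl group and one hydrogen. `O[OH:8]` is hydrogen peroxide, with the former H7 now on O8.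

The geometries come from B3LYP-D3(BJ)/def2-SVP; the barriers, electronic energies in the gas phase, count from the minimum at the reactant end of the path. This step's barrier is 87.5 kcal/mol at B3LYP-D3(BJ)/def2-SVP and 90.8 kcal/mol at ωB97M-V/def2-TZVP: it moves by +3.3 kcal/mol. The class's own record, 37 steps computed alike: a median move of +2.1 kcal/mol, eight of ten from +0.9 kcal/mol to +3.9 kcal/mol: this step lies inside that span. For a next step of this class computed alike, add the class's median to its barrier at B3LYP-D3(BJ)/def2-SVP and allow 1.8 kcal/mol either way for the barrier at ωB97M-V/def2-TZVP: it held in eight of ten or more of these steps. This step's own two misses: 3.3 kcal/mol with nothing added, 1.2 kcal/mol with the median added (89.6 kcal/mol against 90.8 kcal/mol); the second is within the allowance. The 37 steps counted include this step.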